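`N/[N:6]=[C:9](O)\[C:4](N)=[CH:1]\N`

The ring of atoms in which the bonds change has four members at the saddle point, N6, C9, C4 and C1, and it belongs to this reaction: `N/[N:6]=[C:9](O)\[C:4](N)=[CH:1]\N>>N[N:6]1[CH:1](N)[C:4](N)=[C:9]1O`. The class of this step gathers steps that start from one molecule, drawn from a public data set and recomputed at one level, in each of which, as here, a carbon-nitrogen bond forms, a carbon-carbon single bond becomes a double bond, a carbon-carbon double bond becomes a single bond and a carbon-nitrogen double bond becomes a single bond. The sorting looks at the changing bonds and at which of them share an atom, at nothing beyond in the molecule; the members hold up to 9 non-hydrogen atoms. The reactant is an open chain running N6, C9, C4, C1, with one double bond between N6 and C9 and another between C4 and C1. Amino groups sit on N6, C4 and C1, a hydroxyl group sits on C9, and C1 is the one chain carbon that bears a hydrogen. The two ends of the chain, N6 and C1, are the atoms that become bonded: the new bond C1-N6 forms. In the same step, C9-N6 drops to a single bond, C4-C1 drops to a single bond, and C9-C4 rises to a double bond. The product is a four-membered ring with C9-C4 as its one double bond. In that ring, C1 is now a saturated carbon bearing its amino group and hydrogen, and N6 bears its amino group beside two ring bonds. In this class one molecule passes through the saddle point; its barriers here are measured from the minimum at the reactant end of the path, at B3LYP-D3(BJ)/def2-SVP, gas phase, on that level's own geometries and harmonic frequencies. The zero-point energy is the vibrational energy left at absolute zero; the saddle point's share less the starting point's is added to the electronic barrier. This step has an electronic barrier of 51.0 kcal/mol; with zero-point energy it stands at 49.3 kcal/mol: a correction of -1.7 kcal/mol. The class is counted over 212 steps: their median correction is -1.3 kcal/mol, and four in five of them fall between -2.0 kcal/mol and -0.8 kcal/mol; the step told here lies inside that range. An estimate for a further step of the class: its electronic barrier with 1.3 kcal/mol taken off, give or take 0.7 kcal/mol; at least four counted steps in five bear that out. 51.0 kcal/mol less 1.3 kcal/mol leaves 49.7 kcal/mol; computed: 49.3 kcal/mol; the gap, 0.4 kcal/mol, lies inside the margin.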